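`CO[B:8](OC)[CH2:9][C:6](CC#N)=[O:5]`

Two methoxy groups sit on boron B8, the methylene carbon C9 joins B8 to the carbonyl carbon C6, and C6 also carries a cyanomethyl group in the reaction as drawn: `CO[B:8](OC)[CH2:9][C:6](CC#N)=[O:5]>>CO[B:8](OC)[O:5][C:6](CC#N)=[CH2:9]`. As drawn, from left to right, this step is a 1,3-shift of boron from carbon to oxygen in an alpha-boryl ketone.

The reactant is a ketone, with C6 double-bonded to O5. One carbon neighbour of C6 is C9, which bears B8 and two hydrogens. The other carbon neighbour of C6 is a second methylene carbon, and that one bears the cyano group. Boron B8 has three neighbours in the reactant: C9 and the oxygens of its two methoxy groups. Neither molecule has a ring, and no formal charge is drawn on any atom in either structure.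

Four bonds between labelled atoms change. B8-O5 forms. B8-C9 breaks. C9-C6 rises to a double bond, and C6-O5 drops to a single bond. The product, `[CH2:9]=[C:6](CC#N)[O:5][B:8](OC)OC`, has three oxygens on B8, with O5 now linking B8 to C6. C9 is now a terminal methylene carbon, double-bonded to C6. The two methoxy groups and the cyanomethyl group are drawn the same on both sides of the arrow, and the cyano group takes no part in the bonds that change.

Electronic energies in the gas phase, barriers from the reactant at its lowest located minimum; both levels on geometries from B3LYP-D3(BJ)/def2-SVP. This step's barrier is 29.5 kcal/mol at B3LYP/def2-SVP and 31.5 kcal/mol at B3LYP-D3(BJ)/def2-SVP: it moves by +2.0 kcal/mol. Its class, 59 steps computed alike, has a median of +0.9 kcal/mol for that change, with eight of ten from 0.0 kcal/mol to +1.6 kcal/mol: this step lies over the upper end of that span. The barrier at B3LYP/def2-SVP with the class's median added came within 0.9 kcal/mol of the barrier at B3LYP-D3(BJ)/def2-SVP in eight of ten or more of these steps: allow for as much on a next step of the class. This step's own sum, 30.4 kcal/mol, misses its barrier at B3LYP-D3(BJ)/def2-SVP by 1.1 kcal/mol: more than the allowance; taken as it is, the barrier at B3LYP/def2-SVP misses that at B3LYP-D3(BJ)/def2-SVP by 2.0 kcal/mol; this step is one of the 59 steps counted.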